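Which bonds are made and which are broken on going from the left side to the right side of `C/[N:2]=[C:3](\c1ccco1)[O:7][C:6](C)=O>>C[N:2]([C:3](c1ccco1)=[O:7])[C:6](C)=O`?

The step drawn here, read from left to right, is a Mumm rearrangement.

The bond to be made is N2-C6, and the bond to be broken is O7-C6. C6 is the carbonyl carbon of an acetyl group, and it carries a methyl group and its carbonyl oxygen besides. This acetyl group is bound to O7 on the left side and to N2 on the right side. Each side holds a single neutral molecule, and the two molecules are isomers. The reactant is an open-chain isoimide, in which N2 is an imine nitrogen bearing a methyl group. C3 is the imine carbon; it bears a furan ring, joined through the ring carbon next to the ring oxygen. O7 bridges C3 and C6 in this molecule. The product is an imide, in which N2 bridges C3 and C6 and its methyl group makes the third substituent on that nitrogen. C3-N2 drops to a single bond in the same step, and C3-O7 rises to a double bond. O7 is therefore a carbonyl oxygen on the right side, and the furan ring stands on the carbonyl carbon C3 of the imide.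

For both reaction energies the reactant side's energy is taken off the product side's: a difference between the reactant and the product, each at its lowest located minimum; a single level serves throughout, B3LYP-D3(BJ)/def2-SVP in the gas phase, for geometries and harmonic frequencies too; the class is one in which one molecule becomes another; each species counts as an ideal gas at 1 atm, 298.15 K. This step's reaction energy: -18.5 kcal/mol in electronic energy, -16.0 kcal/mol in free energy; the correction is +2.5 kcal/mol. The entropy term alone comes to +1.7 kcal/mol: as many molecules leave as entered, and what changes is mostly vibration; beside the entropy term stands +0.8 kcal/mol of zero-point energy and thermal enthalpy. Taking every class together, over 14,077 computed steps in which one molecule becomes another, none larger than 26 non-hydrogen atoms, the correction has a median of 0.0 kcal/mol, and four in five lie between -1.7 kcal/mol and +2.8 kcal/mol; for any such step of a class not counted here the electronic reaction energy stands as the estimate; margin 2.8 kcal/mol. Narrowed to this class (147 counted steps) the median correction is +1.7 kcal/mol and four in five fall between +1.0 kcal/mol and +2.3 kcal/mol; the step told here stands over that range. The finer rule puts the reaction energy in free energy of a further step of the class at its electronic reaction energy plus 1.7 kcal/mol, margin 0.7 kcal/mol, as far as that range reaches from the median; the two margins come from how far the corrections scatter; the error of the level itself is in neither. On this step the coarser rule adds nothing: -18.5 kcal/mol against -16.0 kcal/mol computed, 2.5 kcal/mol apart, inside the coarser rule's margin of 2.8 kcal/mol. By the class's median, -18.5 kcal/mol plus 1.7 kcal/mol, the estimate for this step is -16.8 kcal/mol: a gap of 0.8 kcal/mol to the computed -16.0 kcal/mol, outside the class's margin of 0.7 kcal/mol; here the class's rule comes nearer.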